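The bonds that have to be made and broken, named by their atom labels, are read from the drawn reaction: `Fc1ccc([N:1]=[N+:6]=[N-:9])cc1.C[C:8]#[C:3]C(F)(F)F>>C[c:8]1[n:1](-c2ccc(F)cc2)[n:6][n:9][c:3]1C(F)(F)F`. As drawn, from left to right, this step is a 1,3-dipolar cycloaddition of an azide to an alkyne. Two bonds form, N1-C8 and N9-C3, and each joins a nitrogen of the azide to a carbon of the alkyne. Neither has a counterpart on the left side, where the two molecules stand apart. No bond is drawn as breaking in the sense of separating two atoms: every pair of atoms bonded on the left is still bonded on the right. The azide is a para-fluorophenyl ring carrying a chain of three nitrogens. N1 is the nitrogen bonded to that ring, N6 is the middle nitrogen with the positive formal charge, and N9 is the terminal nitrogen with the negative formal charge and no substituent. The alkyne is a chain of four carbons, with a methyl group on C8 and a trifluoromethyl group on C3, the two carbons of the triple bond. Neither alkyne carbon bears a hydrogen. The right side holds one molecule, a triazole: a five-membered ring of three nitrogens and two carbons, drawn with no formal charges. The right side shows no triple bond, and C8 and C3 are neighbours in the ring. The para-fluorophenyl ring on N1 and the methyl group on C8 stand on neighbouring ring atoms, and N9, which carries no substituent, is the neighbour of C3 with its trifluoromethyl group. Each reaction energy is taken between the separate, relaxed molecules of the two sides; the comparison is of electronic energies in the gas phase; only the level of the energy changes: the geometries are those of B3LYP-D3(BJ)/def2-SVP. This step's reaction energy is -64.3 kcal/mol at B3LYP/def2-SVP and -71.9 kcal/mol at B3LYP-D3(BJ)/def2-SVP; that is a shift of -7.6 kcal/mol. For this class (427 counted steps), the shift has a median of -6.7 kcal/mol, eight of ten from -8.2 kcal/mol to -5.3 kcal/mol; among those counted, this step lies inside that span. For a further step of this class, take 6.7 kcal/mol off its reaction energy at B3LYP/def2-SVP to estimate the one at B3LYP-D3(BJ)/def2-SVP, give or take 1.5 kcal/mol, as far as that span reaches from the median; it is the shift's spread that the margin measures: how near either level comes to the true value is another matter. Worked on this step, -64.3 kcal/mol less 6.7 kcal/mol makes -71.0 kcal/mol, where B3LYP-D3(BJ)/def2-SVP gives -71.9 kcal/mol, 0.9 kcal/mol away, inside the margin.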